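As drawn, `O=[N:6][CH2:2][CH2:7][CH2:1]O` is a chain of three methylene carbons with a different group at each end. C2 bears the nitroso nitrogen N6, which is doubly bonded to oxygen. C1, at the other end, bears the hydroxyl group. C7 is the middle methylene and carries only hydrogen. The products are `O=[N:6][CH2:1]O` and `[CH2:2]=[CH2:7]`, so the nitroso group must move from one end of the chain to the other while the two carbons in between are released. In terms of bonds, C1-N6 forms, C1-C7 breaks and C2-N6 breaks, and C2-C7 rises to a double bond. The reacting atoms C1, C7, C2 and N6 form a ring of four atoms at the transition state.

What would one anticipate from the structures alone? The forecaster reasoned that a four-centre rearrangement through a saturated chain should be costly, because two single bonds would have to weaken before the new bonds could pay anything back; it mistakenly counted both as strong, though a carbon-nitroso bond such as C2-N6 is weak. It thought the lone pair on the nitroso nitrogen could start bonding to C1 while the old bond to C2 was still partly intact, and that the hydroxyl group should ease the stretching of C1-C7. The forecaster concluded that these aids would temper the barrier but leave it high. For the sequence, the forecaster expected C1-N6 to change before C1-C7, since the attachment through the lone pair could begin with the carbon skeleton intact. The forecaster judged C1-C7 to be the stiffest of the bonds, so that it should lengthen after the new bond. The transition state was expected to be central in its bond changes, and the path was expected to run in one stage.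

Two conventions are needed for the computed path. For the energies, energies are given in electronic energy at B3LYP-D3(BJ)/def2-SVP in the gas phase, unless something else is named, and a barrier is counted from the minimum at the reactant end of the path. For the bonding, the bond orders are of Wiberg's kind, in the IAO basis and the charges are IAO charges.

The place to look on the way from the reactant end is the top of the path, where all three ring bonds can be inspected at once: at 40% of the stretch of the path in which the bonds change the electronic energy at B3LYP-D3(BJ)/def2-SVP in the gas phase is 63.8 kcal/mol above the minimum at the reactant end of the path, with C1-N6 at 2.00 Å (bond order 0.46), C1-C7 at 2.40 Å (0.28), C2-N6 at 1.62 Å (0.76). The climb to this point is a barrier of 63.8 kcal/mol in electronic energy above the minimum at the reactant end of the path at B3LYP-D3(BJ)/def2-SVP in the gas phase. A single-point evaluation on the same geometry yields a barrier of 73.1 kcal/mol in electronic energy above the minimum at the reactant end of the path at ωB97M-V/def2-TZVP//B3LYP-D3(BJ)/def2-SVP in the gas phase. Regarding the height, the blind forecast of 58.0 kcal/mol for the barrier in electronic energy above the minimum at the reactant end of the path at B3LYP-D3(BJ)/def2-SVP in the gas phase lies 5.8 kcal/mol under the calculated value.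

Where does this saddle point stand among the bond changes? The blind forecast that the transition state would be central holds: judged by how far the bond changes have come, the transition state is central.

Beyond the top, the bond to watch is the old link between the nitroso nitrogen and C2. Close to the product end of the stretch the ring atoms stand as follows: at 99% of the stretch of the path in which the bonds change the electronic energy at B3LYP-D3(BJ)/def2-SVP in the gas phase is 35.1 kcal/mol above the minimum at the reactant end of the path, with C1-N6 at 1.52 Å (bond order 0.92), C1-C7 at 2.96 Å (0.01), C2-N6 at 2.25 Å (0.13).

Do the bonds change one after the other? For the two bonds at nitrogen the calculation is definite: along the path C2-N6 lags behind C1-N6. For the carbon-carbon bond set against the same departing bond, along the path C2-N6 lags behind C1-C7. On the remaining pair, the blind forecast that C1-N6 would change before C1-C7 along the path has the numbers leaning against it: at the top of the path they put C1-C7 ahead, though not by enough on every measure for a firm call. As to the overall course of the path, the forecast that the path would run in one stage holds: along the path the bonds change in one stage.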